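`Cl[C:9]#[N+:3][N-:8]c1ccccc1.CCO[C:5]#[CH:4]`

We start at the board with what sits where: in the first molecule we see a chlorine on C9 and a phenyl group on N8, with N3 between them, and in the second we see an ethoxy group on C5 and a hydrogen on C4. The whole step, as we draw it, is `Cl[C:9]#[N+:3][N-:8]c1ccccc1.CCO[C:5]#[CH:4]>>CCO[c:5]1[c:9](Cl)[n:3][n:8](-c2ccccc2)[cH:4]1`. Two bonds form, C9-C5 and N8-C4. The new ring has five atoms. As drawn, from left to right, this step is a 1,3-dipolar cycloaddition of a nitrile imine to an alkyne.

From the structures one would expect the ethoxy group on C5 to push electron density onto C4. The forecaster reasoned that C9 would be the electrophilic end of the dipole and N8 its nucleophilic end. It reasoned that the best matched pairing would join C9 to C4 and N8 to C5. The forecaster judged the drawn pairing mismatched, and it expected less gain from charge transfer. The forecaster thought the mismatched approach would stay open to so reactive a dipole. The forecaster expected a downhill step, with a carbon-carbon pi bond and the pi system of the dipole traded for two new sigma bonds and an aromatic ring.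

Before we write any height on the board, we fix our convention: unless the sentence names something else, read every energy as electronic energy at ωB97M-V/def2-TZVP on geometries from B3LYP-D3(BJ)/def2-SVP in the gas phase and every barrier as measured from the separated molecules. The calculation finds a 5.9 kcal/mol barrier at ωB97M-V/def2-TZVP//B3LYP-D3(BJ)/def2-SVP in the gas phase, in electronic energy, above the separated molecules. As for the height of the climb, the blind forecast of 13.0 kcal/mol for the barrier in electronic energy above the separated molecules at ωB97M-V/def2-TZVP//B3LYP-D3(BJ)/def2-SVP in the gas phase turned out 7.1 kcal/mol too high.

Now we ask where we count from. The two partners also form a complex at the reactant end of the path. Starting there, we have a 10.3 kcal/mol barrier at ωB97M-V/def2-TZVP//B3LYP-D3(BJ)/def2-SVP in the gas phase, in electronic energy, above the complex of the two partners. We can put the same question to the level that supplied the geometries. There, counted from the complex of the two partners the barrier in electronic energy at B3LYP-D3(BJ)/def2-SVP in the gas phase is 5.9 kcal/mol higher than counted from the separated molecules. The depth of the complex is no sharp number here: in a double-zeta basis close partners borrow each other's basis functions, and that lowers both the complex and the transition state by a few kcal/mol against the separated molecules.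

Next we hold the structures still and change only the method. One set of structures, the saddle point and the minima on both sides as optimised at B3LYP-D3(BJ)/def2-SVP, gives a barrier in electronic energy above the separated molecules in the gas phase of 2.7 kcal/mol at B3LYP-D3(BJ)/def2-SVP, 6.7 kcal/mol at B3LYP/6-31G(d), 4.5 kcal/mol at B3LYP-D3(BJ)/def2-TZVP, 5.3 kcal/mol at M06-2X/6-311+G(d,p) and 5.9 kcal/mol at ωB97M-V/def2-TZVP. We take these one at a time against the geometry's own level. In the first comparison, going from B3LYP-D3(BJ)/def2-SVP to B3LYP/6-31G(d)//B3LYP-D3(BJ)/def2-SVP, in electronic energy in the gas phase, raises the barrier, counted from the separated molecules, by 4.0 kcal/mol. In the second, going from B3LYP-D3(BJ)/def2-SVP to B3LYP-D3(BJ)/def2-TZVP//B3LYP-D3(BJ)/def2-SVP, in electronic energy in the gas phase, raises the barrier, counted from the separated molecules, by 1.8 kcal/mol. In the third, going from B3LYP-D3(BJ)/def2-SVP to M06-2X/6-311+G(d,p)//B3LYP-D3(BJ)/def2-SVP, in electronic energy in the gas phase, raises the barrier, counted from the separated molecules, by 2.6 kcal/mol.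

Last come the continuum models, two for each of two media. We begin with the first medium: going from the gas phase to a conductor-like polarizable continuum model of acetonitrile at B3LYP-D3(BJ)/def2-SVP, in electronic energy, raises the barrier, counted from the separated molecules, by 1.6 kcal/mol. With its second model, going from the gas phase to the SMD (solvation model based on density) continuum model of acetonitrile at B3LYP-D3(BJ)/def2-SVP, in electronic energy, moves the barrier, counted from the separated molecules, by 0.7 kcal/mol: the two values count as about the same. Moving to the other medium, going from the gas phase to a conductor-like polarizable continuum model of toluene at B3LYP-D3(BJ)/def2-SVP, in electronic energy, moves the barrier, counted from the separated molecules, by 0.9 kcal/mol: the two values count as about the same. And with the second model of that one, going from the gas phase to the SMD (solvation model based on density) continuum model of toluene at B3LYP-D3(BJ)/def2-SVP, in electronic energy, moves the barrier, counted from the separated molecules, by 0.2 kcal/mol: the two values count as about the same.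

That leaves the end of the path, the ring `CCOc1cn(-c2ccccc2)nc1Cl`. The step delivers a reaction energy of -114.4 kcal/mol at ωB97M-V/def2-TZVP//B3LYP-D3(BJ)/def2-SVP in the gas phase, in electronic energy, between the minima at the two ends of the path. We record a reaction energy of -109.2 kcal/mol at B3LYP-D3(BJ)/def2-SVP in the gas phase, in electronic energy, between the minima at the two ends of the path. We add a reaction energy of -119.9 kcal/mol at ωB97M-V/def2-TZVP//B3LYP-D3(BJ)/def2-SVP in the gas phase, in electronic energy, between the separate, relaxed molecules of the two sides. The blind forecast of -75.0 kcal/mol for the reaction energy in electronic energy between the separate, relaxed molecules of the two sides at ωB97M-V/def2-TZVP//B3LYP-D3(BJ)/def2-SVP in the gas phase turned out 44.9 kcal/mol too high.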